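`C/[N:1]=[N+:3](\C)[N-:4]C(=O)C(F)(F)F.CCO[C:6]#[CH:5]`

Bonds to make here: N1-C5 and N4-C6, with none to break, in `C/[N:1]=[N+:3](\C)[N-:4]C(=O)C(F)(F)F.CCO[C:6]#[CH:5]>>CCO[C:6]1=[CH:5][N:1](C)[N:3](C)[N:4]1C(=O)C(F)(F)F`. As drawn, from left to right, this step is a 1,3-dipolar cycloaddition of an azimine to an alkyne.

Reading the left side: N1 carries a methyl group and is double-bonded to N3, N3 carries the second methyl group and the formal plus charge, and N4 carries the formal minus charge and the trifluoroacetyl group. In the alkyne, C5 is the terminal carbon with its hydrogen, and C6 carries the ethoxy group. N1-N3 drops to a single bond and C5-C6 drops to a double bond. The product has a ring of five atoms: N1, N3, N4, C6 and C5.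

Note to self on the method: the saddle point and the minima on both sides were optimised at B3LYP-D3(BJ)/def2-SVP, and every other level here is a single point on those geometries. At the saddle point the reacting atoms form a ring of five atoms. What does the barrier come to at the geometry's own level? What does each other level do to that number?

Convention for everything below: unless something else is named, an energy here is an electronic energy at B3LYP-D3(BJ)/def2-SVP in the gas phase, and a barrier is counted from the separated molecules.

Shifts come ahead of the barriers themselves, one level at a time. Going from B3LYP-D3(BJ)/def2-SVP to B3LYP/def2-SVP//B3LYP-D3(BJ)/def2-SVP, in electronic energy in the gas phase, raises the barrier, counted from the separated molecules, by 9.7 kcal/mol. Next, going from B3LYP-D3(BJ)/def2-SVP to PBE0-D3(BJ)/def2-SVP//B3LYP-D3(BJ)/def2-SVP, in electronic energy in the gas phase, moves the barrier, counted from the separated molecules, by 0.1 kcal/mol, which counts as about the same. Then come two levels that share a functional and differ in basis set. For the one, going from B3LYP-D3(BJ)/def2-SVP to ωB97X-D/def2-SVP//B3LYP-D3(BJ)/def2-SVP, in electronic energy in the gas phase, raises the barrier, counted from the separated molecules, by 3.8 kcal/mol. For the other, going from B3LYP-D3(BJ)/def2-SVP to ωB97X-D/def2-TZVP//B3LYP-D3(BJ)/def2-SVP, in electronic energy in the gas phase, raises the barrier, counted from the separated molecules, by 9.9 kcal/mol. Finally, going from B3LYP-D3(BJ)/def2-SVP to M06-2X/def2-TZVP//B3LYP-D3(BJ)/def2-SVP, in electronic energy in the gas phase, raises the barrier, counted from the separated molecules, by 9.3 kcal/mol.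

Now the barriers, in the same order. The reference number is a barrier of 3.7 kcal/mol in electronic energy above the separated molecules at B3LYP-D3(BJ)/def2-SVP in the gas phase. Next comes a barrier of 13.4 kcal/mol in electronic energy above the separated molecules at B3LYP/def2-SVP//B3LYP-D3(BJ)/def2-SVP in the gas phase. After that the calculation has a barrier of 3.6 kcal/mol in electronic energy above the separated molecules at PBE0-D3(BJ)/def2-SVP//B3LYP-D3(BJ)/def2-SVP in the gas phase. The pair sharing a functional has a barrier of 7.5 kcal/mol in electronic energy above the separated molecules at ωB97X-D/def2-SVP//B3LYP-D3(BJ)/def2-SVP in the gas phase, and then a barrier of 13.6 kcal/mol in electronic energy above the separated molecules at ωB97X-D/def2-TZVP//B3LYP-D3(BJ)/def2-SVP in the gas phase. The last entry is a barrier of 13.0 kcal/mol in electronic energy above the separated molecules at M06-2X/def2-TZVP//B3LYP-D3(BJ)/def2-SVP in the gas phase.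

The two ends of the path get the same treatment, level by level. The reference here is a reaction energy of -67.3 kcal/mol in electronic energy between the separate, relaxed molecules of the two sides at B3LYP-D3(BJ)/def2-SVP in the gas phase. Next comes a reaction energy of -59.5 kcal/mol in electronic energy between the separate, relaxed molecules of the two sides at B3LYP/def2-SVP//B3LYP-D3(BJ)/def2-SVP in the gas phase. Then there is a reaction energy of -75.3 kcal/mol in electronic energy between the separate, relaxed molecules of the two sides at PBE0-D3(BJ)/def2-SVP//B3LYP-D3(BJ)/def2-SVP in the gas phase. The shared-functional pair has a reaction energy of -73.6 kcal/mol in electronic energy between the separate, relaxed molecules of the two sides at ωB97X-D/def2-SVP//B3LYP-D3(BJ)/def2-SVP in the gas phase, and then a reaction energy of -63.1 kcal/mol in electronic energy between the separate, relaxed molecules of the two sides at ωB97X-D/def2-TZVP//B3LYP-D3(BJ)/def2-SVP in the gas phase. The last entry is a reaction energy of -61.8 kcal/mol in electronic energy between the separate, relaxed molecules of the two sides at M06-2X/def2-TZVP//B3LYP-D3(BJ)/def2-SVP in the gas phase.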